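Can you walk me through what has to happen in `COc1ccc(/[CH:1]=[CH:4]/[CH2:3][Si:6](F)(F)F)cc1>>COc1ccc([C@@H:1]([CH:4]=[CH2:3])[Si:6](F)(F)F)cc1`?

Start with the bonds: Si6-C1 has to form and Si6-C3 has to break. As drawn, from left to right, this step is a 1,3-silyl shift of an allylsilane.

Now read the two sides of the drawing. On the left, Si6 carries three fluorine atoms and is bonded to the methylene carbon C3, while C1 carries the benzene ring, with its methoxy group at the opposite ring position, and is double-bonded to C4. On the right, Si6 is bonded to C1, which still carries that ring, and C3 has become the end of a vinyl group. So C3-C4 rises to a double bond and C4-C1 drops to a single bond.

That leaves several open questions. How long are the two silicon-carbon bonds at the transition state? How far has each one come, and where does the transition state lie between the two ends? How high is the barrier?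

Take the lengths. The reactant has Si6-C3 at 1.85 Å at the reactant end of the path, and the product has Si6-C1 at 1.86 Å at the product end of the path. Between them, the optimised saddle point has lengths of 2.17 Å for Si6-C1 and 2.22 Å for Si6-C3 at the transition state.

For the progress of each bond, one convention is needed: the bond orders are of Wiberg's kind, in the IAO basis and the charges are IAO charges, at B3LYP-D3(BJ)/def2-SVP. The transition state has a bond order of 0.34 for Si6-C1 at the transition state and a bond order of 0.31 for Si6-C3. Which bond has come further? Si6-C1 has covered 41% of the way to its product bond order, and Si6-C3 has covered 66% of the way to its product bond order. Si6-C3 is further along than Si6-C1 at the transition state. The carbon chain in the middle shows a bond order of 1.31 for C3-C4 at the transition state and a bond order of 1.22 for C4-C1.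

Where does that place the structure on the path? The two forming and breaking bonds have made 53% of their change in bond order on average. The transition state is central, and the path has a single stage. The calculation assigns a synchronicity of 0.77 at the transition state.

What do the charges on the three atoms at the centre of the shift look like? The methylene carbon C3 has -0.58 e on C3 at the reactant end of the path and -0.45 e on C3 at the transition state. The benzylic carbon C1 has -0.13 e on C1 at the reactant end of the path and -0.30 e on C1 at the transition state. Silicon shows 1.77 e on Si6 at the reactant end of the path and 1.77 e on Si6 at the transition state.

Now the energy question, and one convention for it: energies are given in electronic energy at ωB97M-V/def2-TZVP//B3LYP-D3(BJ)/def2-SVP in the gas phase, unless something else is named, and a barrier is counted from the minimum at the reactant end of the path. The climb comes out as a 47.7 kcal/mol barrier in electronic energy above the minimum at the reactant end of the path at ωB97M-V/def2-TZVP//B3LYP-D3(BJ)/def2-SVP in the gas phase. The step ends with a reaction energy in electronic energy between the minima at the two ends of the path at ωB97M-V/def2-TZVP//B3LYP-D3(BJ)/def2-SVP in the gas phase that comes to 5.5 kcal/mol.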